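Across `FC(F)C[C:9]#[CH:3].C[B:4](Cl)[Cl:7]>>C[B:4](Cl)/[C:9](CC(F)F)=[CH:3]\[Cl:7]`, how far has each changing bond travelled by the time the system reaches its transition state? The step drawn here, read from left to right, is a haloboration of an alkyne, boron and the halogen adding to one side over four centres. Partner A is `[CH:3]#[C:9]CC(F)F`, which bears C3 and C9, and partner B is `C[B:4](Cl)[Cl:7]`, which bears B4 and Cl7.

Start with what the drawing settles. C9 carries a methylene group, which in turn carries the difluoromethyl end of the chain, and C3 carries a hydrogen. Boron holds a methyl group and two chlorines, and the methyl group and one chlorine stay on boron on the right-hand side. The other chlorine, Cl7, ends up on C3, on the same side of the carbon-carbon double bond as boron. Two bonds form, C9-B4 and C3-Cl7, and one breaks, B4-Cl7. C9-C3 is drawn triple on the left and double on the right. The drawing stops there. It leaves open how the three changes are shared out along the path, which partner supplies charge, what the climb costs and where the step ends. Each of these needs its own number.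

Start with geometry: what are the three distances at the saddle point? The optimised structure has lengths of 1.72 Å for C9-B4 and 2.43 Å for C3-Cl7 and 1.96 Å for B4-Cl7 at the transition state. A length needs its end point. The path supplies C9-B4 measuring 1.56 Å at the product end of the path and C3-Cl7 measuring 1.73 Å, and on the other side B4-Cl7 measuring 1.77 Å at the reactant end of the path.

Bond orders give a second ruler. Charges are IAO charges and bond orders are Wiberg bond orders in the IAO basis, at B3LYP-D3(BJ)/def2-SVP. How far has each bond come on that ruler? C9-B4 stands at 59% of its change in bond order at the transition state. C3-Cl7 stands at 24% of its change in bond order, and B4-Cl7 stands at 36% of its change in bond order. Is there an order among them? At the transition state, C3-Cl7 is less advanced than C9-B4, and at the transition state, B4-Cl7 is less advanced than C9-B4. And where does the saddle point lie between the two ends? On average the three forming and breaking bonds stand at 40% of their change in bond order at the transition state, and the transition state is early.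

Which partner supplies the charge on the way up? Partner A has given up 0.28 e of charge at the transition state, and partner B has taken up 0.28 e of charge at the transition state.

Now the energies, and a sceptic wants them from more than one method. Unless something else is named, an energy here is an electronic energy at ωB97X-D/def2-TZVP on geometries from B3LYP-D3(BJ)/def2-SVP in the gas phase and a barrier is counted from the complex of the two partners. How high is the barrier? In the calculation, with the saddle point and the minima on both sides kept as optimised at B3LYP-D3(BJ)/def2-SVP, the barrier in electronic energy above the complex of the two partners in the gas phase comes to 20.9 kcal/mol at B3LYP-D3(BJ)/def2-SVP, 24.3 kcal/mol at M06-2X/6-311+G(d,p), 17.2 kcal/mol at PBE0-D3(BJ)/def2-SVP, 23.8 kcal/mol at ωB97X-D/6-311+G(d,p) and 24.4 kcal/mol at ωB97X-D/def2-TZVP. What does it take to bend each partner into shape? The electronic distortion energy of partner A at B3LYP-D3(BJ)/def2-SVP in the gas phase, 15.1 kcal/mol, is smaller than that of partner B, 26.3 kcal/mol. Where does the step end? The calculation closes it with a -11.5 kcal/mol reaction energy between the minima at the two ends of the path, in electronic energy at ωB97X-D/def2-TZVP//B3LYP-D3(BJ)/def2-SVP in the gas phase.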